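`[H]/N=[CH:1]\[C:6](C(C)(C)O)=[CH:8]/[O:3]N`

A: Look at the drawing first. C1 is an imine carbon, and its nitrogen carries a hydrogen. C1 is bonded to C6, and C6 also carries a carbon with two methyl groups and a hydroxy group. C8 is double-bonded to C6 and carries one hydrogen and O3, and O3 carries an amino group. The step as drawn is `[H]/N=[CH:1]\[C:6](C(C)(C)O)=[CH:8]/[O:3]N>>CC(C)(O)[C:6]#[CH:8].[H]/N=[CH:1]\[O:3]N`.

B: Which bonds change?

A: C1-O3 forms, while C6-C1 and C8-O3 break. C6-C8 is drawn double on the left and triple on the right. One product holds C1 and O3, and the other holds C6 and C8.

B: And at the saddle point?

A: There the reacting atoms form a ring of four atoms: C1, C6, C8 and O3. The saddle point and the minima on both sides were optimised at B3LYP-D3(BJ)/def2-SVP. Every other level is a single point on those geometries.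

B: Then two things are open. How far does the barrier differ from level to level, and how high is it at each?

A: One convention comes first: what follows is electronic energy at B3LYP-D3(BJ)/def2-SVP in the gas phase wherever nothing else is named, with each barrier counted from the minimum at the reactant end of the path. We take the shifts before the barriers.

B: What does the dispersion term do?

A: At B3LYP-D3(BJ)/def2-SVP, in electronic energy, the D3(BJ) dispersion term moves the barrier, counted from the minimum at the reactant end of the path, by 1.0 kcal/mol, which counts as about the same.

B: And a change to ωB97M-V/def2-TZVP?

A: In electronic energy in the gas phase, the change from B3LYP-D3(BJ)/def2-SVP to ωB97M-V/def2-TZVP//B3LYP-D3(BJ)/def2-SVP raises the barrier, counted from the minimum at the reactant end of the path, by 1.8 kcal/mol.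

B: Now the barriers themselves, level by level. What does the geometry's own level give?

A: The step has a barrier of 85.3 kcal/mol in electronic energy above the minimum at the reactant end of the path at B3LYP-D3(BJ)/def2-SVP in the gas phase.

B: The next one?

A: Next comes a barrier of 84.3 kcal/mol in electronic energy above the minimum at the reactant end of the path at B3LYP/def2-SVP//B3LYP-D3(BJ)/def2-SVP in the gas phase.

B: And the last?

A: The calculation there arrives at a barrier of 87.1 kcal/mol in electronic energy above the minimum at the reactant end of the path at ωB97M-V/def2-TZVP//B3LYP-D3(BJ)/def2-SVP in the gas phase.

B: What separates the two ends of the path, in the same order of levels?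

A: The first entry is a reaction energy of 27.6 kcal/mol in electronic energy between the minima at the two ends of the path at B3LYP-D3(BJ)/def2-SVP in the gas phase. The second entry is a reaction energy of 24.7 kcal/mol in electronic energy between the minima at the two ends of the path at B3LYP/def2-SVP//B3LYP-D3(BJ)/def2-SVP in the gas phase. The third entry is a reaction energy of 23.6 kcal/mol in electronic energy between the minima at the two ends of the path at ωB97M-V/def2-TZVP//B3LYP-D3(BJ)/def2-SVP in the gas phase.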